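Begin with the drawing: `N#Cc1cccc([CH2:1][OH:9])c1.COC[CH:7]=[O:4]>>N#Cc1cccc([CH:1]=[O:9])c1.COC[CH2:7][OH:4]`. C1 carries O9 and H1, and it stands on a benzene ring with a cyano group meta to it. O9 carries H9. C7 is a carbonyl carbon, double-bonded to O4, and it bears a methoxymethyl group. What must change? H1-C1 and O9-H9 break, while H1-C7 and H9-O4 form. C1-O9 rises to a double bond, and C7-O4 drops to a single bond.

The step drawn here, read from left to right, is an uncatalysed transfer of two hydrogens from an alcohol to a carbonyl group.

What would one expect from these structures alone? The forecaster reasoned that moving both hydrogens at once in the gas phase would be costly. It reasoned that the bond to H1 would be strong and its path bent. It thought the ring on C1 would help a little, and it expected the cyano group to cancel part of that help. The forecaster argued that the methoxymethyl group would somewhat favour the arrival of H1 on C7. On the energy of the step, the forecaster expected conjugation with the ring to stabilise the new aldehyde at C1. It thought the ether oxygen near C7 would destabilise the aldehyde consumed there. It concluded that the transfer from C1 to C7 should run downhill.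

Before any barrier means anything, its convention has to be fixed. The setting, unless another is named: electronic energy, ωB97M-V/def2-TZVP//B3LYP-D3(BJ)/def2-SVP, the gas phase, with a barrier measured from the separated molecules.

How high is the saddle point, then? The calculation finds a barrier that comes to 22.3 kcal/mol in electronic energy above the separated molecules at ωB97M-V/def2-TZVP//B3LYP-D3(BJ)/def2-SVP in the gas phase. The blind forecast of 36.0 kcal/mol for the barrier in electronic energy above the separated molecules at ωB97M-V/def2-TZVP//B3LYP-D3(BJ)/def2-SVP in the gas phase proved 13.7 kcal/mol too high.

But is that the only number one may quote for this saddle point? Adding vibrational zero-point terms gives a barrier that comes to 19.7 kcal/mol in electronic energy with zero-point energy above the separated molecules at ωB97M-V/def2-TZVP//B3LYP-D3(BJ)/def2-SVP in the gas phase. Thermal terms then give a barrier that comes to 18.9 kcal/mol in enthalpy above the separated molecules at ωB97M-V/def2-TZVP//B3LYP-D3(BJ)/def2-SVP in the gas phase.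

The free energy of activation is the difference in free energy between the saddle point and the separated molecules, at a stated temperature and standard state.

The harmonic treatment yields a barrier that comes to 32.7 kcal/mol in free energy (harmonic, 1 atm) above the separated molecules at ωB97M-V/def2-TZVP//B3LYP-D3(BJ)/def2-SVP in the gas phase. What do the low modes do? Their separate treatment brings a barrier that comes to 33.8 kcal/mol in free energy (low modes after Grimme, 1 atm) above the separated molecules at ωB97M-V/def2-TZVP//B3LYP-D3(BJ)/def2-SVP in the gas phase. And the standard state? The harmonic figure becomes a barrier that comes to 30.8 kcal/mol in free energy (harmonic, 1 M) above the separated molecules at ωB97M-V/def2-TZVP//B3LYP-D3(BJ)/def2-SVP in the gas phase. The treatment of the low modes then gives a barrier that comes to 31.9 kcal/mol in free energy (low modes after Grimme, 1 M) above the separated molecules at ωB97M-V/def2-TZVP//B3LYP-D3(BJ)/def2-SVP in the gas phase.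

Does the number survive a change of method on the same geometries? Here, with the saddle point and the minima on both sides kept as optimised at B3LYP-D3(BJ)/def2-SVP, the barrier in electronic energy above the separated molecules in the gas phase comes to 12.7 kcal/mol at B3LYP-D3(BJ)/def2-SVP, 20.9 kcal/mol at M06-2X/6-311+G(d,p), 21.1 kcal/mol at M06-2X/def2-TZVP, 15.2 kcal/mol at PBE0-D3(BJ)/def2-TZVP and 22.3 kcal/mol at ωB97M-V/def2-TZVP. Counted against the geometry's own method, in electronic energy in the gas phase, the change from B3LYP-D3(BJ)/def2-SVP to M06-2X/6-311+G(d,p)//B3LYP-D3(BJ)/def2-SVP raises the barrier, counted from the separated molecules, by 8.2 kcal/mol. In electronic energy in the gas phase, the change from B3LYP-D3(BJ)/def2-SVP to M06-2X/def2-TZVP//B3LYP-D3(BJ)/def2-SVP raises the barrier, counted from the separated molecules, by 8.4 kcal/mol. In electronic energy in the gas phase, the change from B3LYP-D3(BJ)/def2-SVP to PBE0-D3(BJ)/def2-TZVP//B3LYP-D3(BJ)/def2-SVP raises the barrier, counted from the separated molecules, by 2.5 kcal/mol.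

Where does the step lead? The path ends with a 0.5 kcal/mol reaction energy in electronic energy between the minima at the two ends of the path at ωB97M-V/def2-TZVP//B3LYP-D3(BJ)/def2-SVP in the gas phase. The geometry's own method gives a 0.3 kcal/mol reaction energy in electronic energy between the minima at the two ends of the path at B3LYP-D3(BJ)/def2-SVP in the gas phase. The separated molecules show a -6.0 kcal/mol reaction energy in electronic energy between the separate, relaxed molecules of the two sides at ωB97M-V/def2-TZVP//B3LYP-D3(BJ)/def2-SVP in the gas phase. The blind forecast of -4.0 kcal/mol for the reaction energy in electronic energy between the separate, relaxed molecules of the two sides at ωB97M-V/def2-TZVP//B3LYP-D3(BJ)/def2-SVP in the gas phase proved 2.0 kcal/mol too high, which counts as a hit.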